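Student: If I swap the hydrogen on the carbonyl carbon of acrolein for a trifluoromethyl group, what happens to the barrier of its cycloaddition with dihydropyran?

Tutor: Let us begin with what the drawings show. In the formyl member the four-atom partner is `[CH2:3]=[CH:5][CH:4]=[O:2]`: the chain runs C3, C5, C4, O2, and C4 carries only a hydrogen. In the trifluoroacetyl member, `FC(F)(F)[C:4]([CH:5]=[CH2:3])=[O:2]`, that hydrogen is replaced by a trifluoromethyl group. Both members react with `C1CO[CH:7]=[CH:1]C1`, a six-membered ring whose oxygen is attached directly to C7 of the double bond C7-C1. The whole step reads `[CH2:3]=[CH:5][CH:4]=[O:2].C1CO[CH:7]=[CH:1]C1>>C1CO[C@H:7]2[CH2:3][CH:5]=[CH:4][O:2][C@H:1]2C1`. C3-C7 forms and O2-C1 forms, and a new ring closes onto the old one. C4 itself takes up neither new bond. It sits next to O2, which does, and inside the chain whose double bonds shift.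

Before any number, here is how a forecaster who saw only the structures went about it. The forecaster reasoned that electrons would flow from the enol ether double bond into the enone. It argued that anything pulling density out of the enone should bring its empty orbital closer to the filled orbital of the partner. The trifluoromethyl group was expected to do just that, since the forecaster pictured it pulling through the sigma framework directly at C4. The forecaster also thought that the group would make O2 a more willing partner for C1. It therefore expected the trifluoroacetyl member to have the lower barrier, by a gap of some kilocalories per mole.

A word on conventions: barriers are counted from the separated molecules; unless something else is named they are given in electronic energy, in the gas phase, at ωB97M-V/def2-TZVP//B3LYP-D3(BJ)/def2-SVP. On the question of direction, the blind forecast that the trifluoroacetyl member would have the lower barrier holds: the barrier in electronic energy above the separated molecules at ωB97M-V/def2-TZVP//B3LYP-D3(BJ)/def2-SVP in the gas phase for the trifluoroacetyl member, 23.6 kcal/mol, is lower than that for the formyl member, 30.3 kcal/mol. For the size of the effect the calculation finds that the barrier in electronic energy above the separated molecules at ωB97M-V/def2-TZVP//B3LYP-D3(BJ)/def2-SVP in the gas phase of the trifluoroacetyl member lies 6.7 kcal/mol below that of the formyl member. The blind forecast of 4.0 kcal/mol for the gap by which the trifluoroacetyl member would lie below the other, both barriers taken in electronic energy above the separated molecules at ωB97M-V/def2-TZVP//B3LYP-D3(BJ)/def2-SVP in the gas phase, came out 2.7 kcal/mol too small.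

Now look at the two transition states; in each the reacting atoms form a ring of six atoms, endo. Here by bond order is meant the Wiberg bond order in the IAO basis, at B3LYP-D3(BJ)/def2-SVP. Take the carbon-carbon bond and the carbon-oxygen bond in turn. C3-C7 is further along than O2-C1 at the transition state of the formyl member. Likewise, at the transition state of the trifluoroacetyl member, C3-C7 is further along than O2-C1. Set side by side, the two members are about the same in the mean share of their change in bond order that the two forming bonds have made, the share of its change in bond order that C3-C7 has made, the share of its change in bond order that O2-C1 has made and the synchronicity, all at the transition state.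

Where does the step end? In the computed energies of the products, the reaction energy in electronic energy between the separate, relaxed molecules of the two sides at ωB97M-V/def2-TZVP//B3LYP-D3(BJ)/def2-SVP in the gas phase for the formyl member, -30.4 kcal/mol, and that for the trifluoroacetyl member, -29.5 kcal/mol, are about the same.

Finally, the comparison at the level of the geometries themselves: the barrier in electronic energy above the separated molecules at B3LYP-D3(BJ)/def2-SVP in the gas phase for the formyl member, 23.0 kcal/mol, is higher than that for the trifluoroacetyl member, 15.5 kcal/mol.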